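What can be read off the drawing before any energy is asked for? In `CC(=O)[N-:9][N+:2](C)=[CH2:6]` the methylene carbon C6 is doubly bonded to the cationic N2, which bears a methyl group, and the anionic N9 next to it bears an acetyl group. In `COC[CH:1]=[CH2:7]` the alkene carbon C1 bears a methoxymethyl group, while C7 is an unsubstituted methylene end. C6-C1 forms and N9-C7 forms, and the product `COC[C@H]1CN(C)N(C(C)=O)C1` holds a five-membered ring with two adjacent nitrogen atoms.

The forecaster reasoned that two new sigma bonds paid for by pi bonding should make the step release energy. It reasoned that the acetyl group would stabilise the dipole and so trim that release. The forecaster thought the new nitrogen-carbon bond would be weaker than a carbon-carbon bond. For the climb, the forecaster judged that the methoxymethyl group would do little to the double bond, so that the frontier-orbital matching should be ordinary.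

Which number is meant by the barrier? A convention has to come before any value: what follows is electronic energy at ωB97M-V/def2-TZVP on geometries from B3LYP-D3(BJ)/def2-SVP in the gas phase wherever nothing else is named, with each barrier counted from the separated molecules. For the exo saddle point the calculation finds a barrier of 11.6 kcal/mol in electronic energy above the separated molecules at ωB97M-V/def2-TZVP//B3LYP-D3(BJ)/def2-SVP in the gas phase. The blind forecast of 16.0 kcal/mol for the barrier in electronic energy above the separated molecules at ωB97M-V/def2-TZVP//B3LYP-D3(BJ)/def2-SVP in the gas phase was 4.4 kcal/mol too high. On the energy of the whole step, the blind forecast of -36.0 kcal/mol for the reaction energy in electronic energy between the separate, relaxed molecules of the two sides at ωB97M-V/def2-TZVP//B3LYP-D3(BJ)/def2-SVP in the gas phase was 14.5 kcal/mol too high.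

What happens when vibrations are counted? The next kind of energy is a barrier of 13.2 kcal/mol in electronic energy with zero-point energy above the separated molecules at ωB97M-V/def2-TZVP//B3LYP-D3(BJ)/def2-SVP in the gas phase. Thermal terms then lead to a barrier of 12.6 kcal/mol in enthalpy above the separated molecules at ωB97M-V/def2-TZVP//B3LYP-D3(BJ)/def2-SVP in the gas phase. The free energy of activation is the difference in free energy between the saddle point and its reference state, the quantity that enters a rate expression. In its harmonic form the same saddle point has a barrier of 26.2 kcal/mol in free energy (harmonic, 1 atm) above the separated molecules at ωB97M-V/def2-TZVP//B3LYP-D3(BJ)/def2-SVP in the gas phase. How are the low modes handled? With the other treatment one obtains a barrier of 26.7 kcal/mol in free energy (low modes after Grimme, 1 atm) above the separated molecules at ωB97M-V/def2-TZVP//B3LYP-D3(BJ)/def2-SVP in the gas phase. Which standard state is meant? The other one brings a barrier of 24.8 kcal/mol in free energy (low modes after Grimme, 1 M) above the separated molecules at ωB97M-V/def2-TZVP//B3LYP-D3(BJ)/def2-SVP in the gas phase.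

Does the level matter on fixed geometries? Here, with the saddle point and the minima on both sides kept as optimised at B3LYP-D3(BJ)/def2-SVP, the barrier in electronic energy above the separated molecules in the gas phase comes to 6.3 kcal/mol at B3LYP-D3(BJ)/def2-SVP, 9.7 kcal/mol at B3LYP-D3(BJ)/def2-TZVP, 9.9 kcal/mol at M06-2X/6-311+G(d,p), 11.8 kcal/mol at M06-2X/def2-TZVP and 11.6 kcal/mol at ωB97M-V/def2-TZVP. What of a medium? For the polar one, going from the gas phase to the SMD (solvation model based on density) continuum model of acetonitrile at B3LYP-D3(BJ)/def2-SVP, in electronic energy, moves the barrier, counted from the separated molecules, by 1.0 kcal/mol, which counts as about the same. For the other, going from the gas phase to the SMD (solvation model based on density) continuum model of toluene at B3LYP-D3(BJ)/def2-SVP, in electronic energy, moves the barrier, counted from the separated molecules, by 0.3 kcal/mol, which counts as about the same.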